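Start with the groups on the reacting atoms in `CC(C)/[CH:1]=[S+:2]/[O-:7].C/[CH:3]=[CH:8]/C(F)(F)F>>CC(C)[C@H:1]1[S:2][O:7][C@@H:3](C)[C@@H:8]1C(F)(F)F`. The step drawn here, read from left to right, is a 1,3-dipolar cycloaddition of a sulfine (a thiocarbonyl oxide) to an alkene.

In the sulfine `CC(C)/[CH:1]=[S+:2]/[O-:7]`, C1 carries one hydrogen and an isopropyl group. C1 is double-bonded to S2, and S2 carries a positive formal charge. O7 is bonded to S2 alone and carries a negative formal charge. The alkene `C/[CH:3]=[CH:8]/C(F)(F)F` has one hydrogen on each of its two carbons. C3 also carries a methyl group, and C8 carries a trifluoromethyl group. These two groups are drawn trans across the C8-C3 double bond.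

Now the bonds. Two bonds form: C1-C8 joins the sulfine carbon to the alkene carbon with the trifluoromethyl group, and O7-C3 joins the oxygen to the alkene carbon with the methyl group. C1-S2 drops to a single bond, and C8-C3 drops to a single bond. S2 and O7 are joined by a single line on both sides of the arrow as drawn, and neither atom has a formal charge in the product.

The product `CC(C)[C@H:1]1[S:2][O:7][C@@H:3](C)[C@@H:8]1C(F)(F)F` is a neutral ring of five atoms: sulfur, oxygen and three carbons. In it, C1 bears the isopropyl group, one hydrogen, S2 and C8; C8 bears the trifluoromethyl group and one hydrogen; C3 bears the methyl group, one hydrogen and O7. All three ring carbons are stereocentres as drawn.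

Electronic energies in the gas phase, barriers from the separated molecules; both levels on geometries from B3LYP-D3(BJ)/def2-SVP. From M06-2X/def2-TZVP to ωB97M-V/def2-TZVP this step's barrier goes from 17.7 kcal/mol to 17.6 kcal/mol: by -0.1 kcal/mol. For that change the class's median is +0.3 kcal/mol over 423 steps computed alike; eight of ten lie between -0.3 kcal/mol and +0.8 kcal/mol; this step lies inside that span. A small median move, +0.3 kcal/mol: on a next step of this class computed alike allow for 0.6 kcal/mol around the barrier at M06-2X/def2-TZVP with the median added: so near the sum came to the barrier at ωB97M-V/def2-TZVP in eight of ten or more of these steps. On this step itself 17.7 kcal/mol with the median added gives 18.0 kcal/mol, 0.4 kcal/mol from the 17.6 kcal/mol at ωB97M-V/def2-TZVP: within that allowance.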